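Which bonds are broken and made between the labelled atoms in `COC(=O)C[c:7]1[n:4][n:1][n:5](-c2ccccc2)[n:3]1>>COC(=O)C[C:7]#[N+:3][N-:5]c1ccccc1.[N:4]#[N:1]`, what is each molecule, and where does the barrier of this step stand in its class?

As drawn, from left to right, this step is a loss of dinitrogen from a 2-substituted tetrazole to a nitrile imine.

Two ring bonds have to break, C7-N4 and N5-N1, while C7-N3 and N1-N4 gain bond order. No bond forms between atoms that are apart in the reactant: each pair of atoms joined in the products is already joined in the ring. The reactant is a tetrazole with no formal charges, a five-membered ring of one carbon and four nitrogens, running C7, N4, N1, N5, N3 and back to C7. C7 carries a methylene group, and that methylene group carries a methyl ester group. N5 stands between N1 and N3 and carries a phenyl ring. Breaking C7-N4 and N5-N1 cuts the ring into two fragments. One fragment holds N1 and N4 and leaves as dinitrogen, a neutral molecule in which N1-N4 rises to a triple bond and each of the two atoms has the other as its sole neighbour. The other fragment is the open chain of C7, N3 and N5, which is the nitrile imine. In it C7-N3 rises to a triple bond, N3 bears a formal positive charge and N5 bears a formal negative charge. C7 has two neighbours there, N3 and the methylene carbon, and N5 has two, N3 and the phenyl ring.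

One level serves throughout, B3LYP-D3(BJ)/def2-SVP, and the energies are electronic; a barrier is counted from the reactant at its lowest located minimum; nothing was optimised in a solvent model: the gas-phase geometries are kept, and the energy in such a model is computed on them as they are. From the gas phase to a conductor-like polarizable continuum model of acetonitrile this step's barrier goes from 39.5 kcal/mol to 41.0 kcal/mol, a shift of +1.5 kcal/mol with the change of medium. Among the steps counted for the class, 274 in all, the median shift of the barrier is +3.0 kcal/mol; eight of ten lie between +1.0 kcal/mol and +3.6 kcal/mol; this step, itself counted, lies within that span. For a further step that belongs to this class, add 3.0 kcal/mol to the value in the gas phase, and the result estimates that step's barrier in the conductor-like model of acetonitrile; the margin on that is 2.0 kcal/mol (so far does the span reach from its median); the margin is as wide as the shift scatters in the class and says nothing of a model's accuracy; with 2.0 kcal/mol of margin on 3.0 kcal/mol, eight cases of ten share the sign of the shift, while its size runs from +1.0 kcal/mol to +3.6 kcal/mol. For the step at hand, 39.5 kcal/mol plus 3.0 kcal/mol gives 42.5 kcal/mol, beside 41.0 kcal/mol computed in the conductor-like model of acetonitrile; the gap, 1.5 kcal/mol, lies inside the margin; with nothing added the gap would be the same, 1.5 kcal/mol.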